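I look at the bonds first: `[Rh+2:5]<-1<-2<-3<-4(<-[n:4]5c([n+]([O-])c(c6c5cc(c(c6)OC)OC)C)-c5[cH:1]cccc5)([O:6]C(C(C)(C)C)=[O:3])<-[c]5(C)[c]4(C)[c]3([c]1([c-]25C)C)C>>[Rh+2:5]<-1<-2<-3<-4<-5(<-[O:6]=C([OH:3])C(C)(C)C)([c:1]6c(cccc6)-c6[n:4]1c1cc(OC)c(OC)cc1c(C)[n+]6[O-])<-[c]1([c]5(C)[c]2(C)[c]3(C)[c-]41C)C`. As drawn, Rh5-C1 and H1-O3 form, and C1-H1 breaks. What happens here is a carbon-hydrogen cleavage at rhodium in which a bound carboxylate takes the hydrogen. The ligands of Rh5 at the start include pentamethylcyclopentadienyl and pivalate. The pivalate sits on Rh5 through O6, and O3 hangs free on the same carboxyl carbon. N4 also sits on Rh5, and N4 belongs to the heterocycle that carries the aryl ring. I find the oxide oxygen on the other ring nitrogen of that heterocycle. The source of geometries and energies is OrbMol v2 (a neural network potential). At the start C1 touches Rh5, a contact that is not drawn. The complex holds one positive charge in all, with no counterion.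

The forecaster saw a note on the starting form, the drawing and the kind of step, and no number. It took the metal for a cationic, electron-rich half-sandwich centre, fed by the ring with five methyl groups, and it reasoned that N4 held the aryl group in place, so much of the cost of bringing the arene to the metal had been paid already. It saw the pivalate held through O6, which left O3 free and basic, a slightly better base than an acetate oxygen thanks to the electron-releasing alkyl group. It pictured a concerted six-membered transfer of H1 to O3 as C1 tightened onto Rh5, with the main cost in twisting the aryl ring against the heterocycle to form a five-membered metallacycle, plus strain from the crowded ring and the neighbouring oxide. An arene already engaged pointed it to a modest barrier. It placed the saddle point fairly central, with H1 shared between C1 and O3 and the new bond from Rh5 to C1 almost formed. It judged the step mildly downhill, with a strong metal-aryl bond kept, a neutral acid held through O6 and perhaps a hydrogen bond from the new proton to the oxide oxygen, although a neutral acid holds on less strongly than the anionic carboxylate did.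

Now I open the calculation and take the atoms first. Before the step C1-H1 is 1.09 Å, at the saddle point 1.31 Å. Rh5-C1 runs from 2.57 Å before the step to 2.19 Å at the saddle and to 2.02 Å after the step. H1-O3 runs from 1.33 Å in the transition structure to 0.98 Å after the step. The angle C1-H1-O3 measures 168° at the saddle. The angle O6-Rh5-C1 measures 99° at the transition state. Rh5-O6 goes from 2.06 Å through 2.11 Å in the transition state to 2.17 Å. The angle N4-Rh5-C1 moves from 76° in the transition structure to 78° after the step. In the final form the acid stays on Rh5 through O6, and Rh5, N4 and C1 belong to one five-membered ring. Now I score the forecast on the geometry. The guess of 2.19 Å for Rh5-C1 in the transition state met the computed value. The guess of 1.33 Å for C1-H1 in the transition state lay 0.02 Å too long.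

Then I go to the energies. OrbMol v2 imitates ωB97M-V/def2-TZVPD, and a small network taught at this level on similar steps corrected its electronic energies. The electronic energies include no zero-point energy, and a hydrogen moves in this step. The zero is the starting minimum, in gas-phase electronic energy. The computation gives a 7.2 kcal/mol barrier. A single starting conformer underlies the barrier. Counted from the start, the final form is 9.4 kcal/mol lower. Opening the carboxylate chelate comes before this step and is not in the barrier. I score the forecast once more. The guess of 9.5 kcal/mol for the barrier came out 2.3 kcal/mol too high. The guess for end minus start, -3.5 kcal/mol, ended up 5.9 kcal/mol too high. The remaining steps of the cycle were not calculated.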